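Start with what is on the page: `Clc1ccc([NH2:5])cc1.CCC(C)=[C:4]=[O:7]>>CC/C(C)=[C:4](\[NH2+:5]c1ccc(Cl)cc1)[O-:7]`. N5 is the amino nitrogen of `[NH2:5]c1ccc(Cl)cc1`, which sits on a benzene ring with a chlorine para to it. C4 is the middle carbon of `CCC(C)=[C:4]=[O:7]`. It carries O7 by a double bond, and its other double bond goes to a carbon bearing an ethyl group and a methyl group. On the right-hand side N5-C4 is a new bond, and C4-O7 drops to a single bond. N5 keeps both of its hydrogens and now has a positive charge, while O7 has a negative one.

As drawn, from left to right, this step is a binding step of an addition of a nitrogen nucleophile to a heterocumulene (the nitrogen binds to the middle carbon and the zwitterion forms).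

From these structures, the forecaster reasoned that the two alkyl groups on the end carbon would make C4 less electrophilic. It reasoned that the aryl ring and the para chlorine would weaken the nitrogen as a nucleophile. The forecaster expected a real barrier for the attack, slower than that of an alkylamine on a reactive partner. The forecaster argued that a product with separated charges would lean heavily on the medium. The forecaster judged that the adduct should lie above the separated molecules.

One convention covers what comes next: energies are given in electronic energy at ωB97M-V/def2-TZVP//B3LYP-D3(BJ)/ma-def2-SVP (with p functions on hydrogen) in a conductor-like polarizable continuum model of tetrahydrofuran, unless something else is named, and a barrier is counted from the separated molecules; the geometries were optimised in that medium too. For the attack of N5 on C4, the calculation gives a 5.6 kcal/mol barrier in electronic energy above the separated molecules at ωB97M-V/def2-TZVP//B3LYP-D3(BJ)/ma-def2-SVP (with p functions on hydrogen) in a conductor-like polarizable continuum model of tetrahydrofuran. The blind forecast of 12.0 kcal/mol for the barrier in electronic energy above the separated molecules at ωB97M-V/def2-TZVP//B3LYP-D3(BJ)/ma-def2-SVP (with p functions on hydrogen) in a conductor-like polarizable continuum model of tetrahydrofuran was 6.4 kcal/mol too high.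

The saddle point stays the same from here on, and only the way of counting its energy changes. Zero-point energy comes first, with a 7.6 kcal/mol barrier in electronic energy with zero-point energy above the separated molecules at ωB97M-V/def2-TZVP//B3LYP-D3(BJ)/ma-def2-SVP (with p functions on hydrogen) in a conductor-like polarizable continuum model of tetrahydrofuran. Enthalpy is the next stop on the way. The enthalpy of activation is the heat content of the transition state minus that of the starting molecules, with vibrational energy included. This step carries a 7.1 kcal/mol barrier in enthalpy above the separated molecules at ωB97M-V/def2-TZVP//B3LYP-D3(BJ)/ma-def2-SVP (with p functions on hydrogen) in a conductor-like polarizable continuum model of tetrahydrofuran.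

The harmonic treatment yields a 19.9 kcal/mol barrier in free energy (harmonic, 1 atm) above the separated molecules at ωB97M-V/def2-TZVP//B3LYP-D3(BJ)/ma-def2-SVP (with p functions on hydrogen) in a conductor-like polarizable continuum model of tetrahydrofuran. Going from electronic energy to free energy (harmonic, 1 atm) at B3LYP-D3(BJ)/ma-def2-SVP (with p functions on hydrogen) in a conductor-like polarizable continuum model of tetrahydrofuran raises the barrier, counted from the separated molecules, by 14.3 kcal/mol. Handling the low modes after Grimme leads to a 21.3 kcal/mol barrier in free energy (low modes after Grimme, 1 atm) above the separated molecules at ωB97M-V/def2-TZVP//B3LYP-D3(BJ)/ma-def2-SVP (with p functions on hydrogen) in a conductor-like polarizable continuum model of tetrahydrofuran. The standard state is the last setting to change. On the molar scale the harmonic treatment has an 18.0 kcal/mol barrier in free energy (harmonic, 1 M) above the separated molecules at ωB97M-V/def2-TZVP//B3LYP-D3(BJ)/ma-def2-SVP (with p functions on hydrogen) in a conductor-like polarizable continuum model of tetrahydrofuran. On the molar scale, handling the low modes after Grimme leads to a 19.4 kcal/mol barrier in free energy (low modes after Grimme, 1 M) above the separated molecules at ωB97M-V/def2-TZVP//B3LYP-D3(BJ)/ma-def2-SVP (with p functions on hydrogen) in a conductor-like polarizable continuum model of tetrahydrofuran.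

That leaves the adduct itself, with its charges on N5 and O7. The step has a reaction energy of 4.0 kcal/mol in electronic energy between the separate, relaxed molecules of the two sides at ωB97M-V/def2-TZVP//B3LYP-D3(BJ)/ma-def2-SVP (with p functions on hydrogen) in a conductor-like polarizable continuum model of tetrahydrofuran. The blind forecast of 2.0 kcal/mol for the reaction energy in electronic energy between the separate, relaxed molecules of the two sides at ωB97M-V/def2-TZVP//B3LYP-D3(BJ)/ma-def2-SVP (with p functions on hydrogen) in a conductor-like polarizable continuum model of tetrahydrofuran was 2.0 kcal/mol too low, which counts as a hit. The path shows a reaction energy of 8.4 kcal/mol in electronic energy between the minima at the two ends of the path at ωB97M-V/def2-TZVP//B3LYP-D3(BJ)/ma-def2-SVP (with p functions on hydrogen) in a conductor-like polarizable continuum model of tetrahydrofuran. It also shows a reaction energy of 6.5 kcal/mol in electronic energy between the minima at the two ends of the path at B3LYP-D3(BJ)/ma-def2-SVP (with p functions on hydrogen) in a conductor-like polarizable continuum model of tetrahydrofuran.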